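`CC(C)(C)[N+:4](=[CH2:6])[O-:1].CS[C:8]#[CH:7]`

Study notes, structures first. On the nitrone a tert-butyl group sits on N4, which also carries O1 and the methylene carbon C6. On the alkyne a methylthio group sits on C8, and C7 at the other end of the triple bond is the terminal carbon with its one hydrogen. The reaction as drawn: `CC(C)(C)[N+:4](=[CH2:6])[O-:1].CS[C:8]#[CH:7]>>CS[C:8]1=[CH:7][O:1][N:4](C(C)(C)C)[CH2:6]1`. As drawn, from left to right, this step is a 1,3-dipolar cycloaddition of a nitrone to an alkyne.

Left side, two molecules. In `[CH2:6]=[N+:4]([O-:1])C(C)(C)C` N4 has a formal plus charge, O1 has a formal minus charge, and a double bond joins N4 to C6. The partner, `[CH:7]#[C:8]SC`, has no formal charges. Right side, one molecule, `CS[C:8]1=[CH:7][O:1][N:4](C(C)(C)C)[CH2:6]1`: a neutral five-membered ring, in the order N4, C6, C8, C7, O1. Two bonds are new. C6-C8 forms between the methylene carbon and the sulfur-bearing carbon of the alkyne, and O1-C7 forms between the nitrone oxygen and the terminal carbon. No bond breaks outright as drawn. C6-N4 drops to a single bond, and C8-C7 goes from triple to double, the one double bond of the ring.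

Both levels are run on one set of geometries, from B3LYP-D3(BJ)/def2-SVP; a reaction energy is the difference between the separate, relaxed molecules of the two sides; the comparison is of electronic energies in the gas phase. This step's reaction energy is -47.1 kcal/mol at M06-2X/def2-TZVP and -49.8 kcal/mol at ωB97M-V/def2-TZVP; the shift is -2.7 kcal/mol. Within the class, over 416 counted steps, the shift has its median at -2.8 kcal/mol; -3.7 kcal/mol to -1.9 kcal/mol holds eight of ten; this step, one of those counted, lies inside that span. For a further step in this class, the reaction energy at ωB97M-V/def2-TZVP is estimated as the one at M06-2X/def2-TZVP less 2.8 kcal/mol; the margin is 0.9 kcal/mol, as far as that span reaches from the median; that margin is on the change of level alone. Worked on this step, -47.1 kcal/mol less 2.8 kcal/mol makes -49.9 kcal/mol; the value computed at ωB97M-V/def2-TZVP is -49.8 kcal/mol, 0.1 kcal/mol away, inside the margin.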